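The forecaster saw the structures, the bonds that change, the level and the medium. It saw no number of the calculation. I look at the same drawing: `C=C[C:7](C(=O)OC)=[N+:1]=[N-:2].CO[C:8]#[C:9]C>>C=C[C@@:7]1(C(=O)OC)[N:1]=[N:2][C:9](C)=[C:8]1OC`. The step drawn here, read from left to right, is a 1,3-dipolar cycloaddition of a diazo compound to an alkyne. Partner A is `C=C[C:7](=[N+:1]=[N-:2])C(=O)OC`, which bears N1, N2 and C7, and partner B is `C[C:9]#[C:8]OC`, which bears C8 and C9. C7 carries the vinyl group and the ester group on both sides of the arrow. C8 carries the methoxy group, and C9 carries the methyl group. Two bonds form: C7-C8 and N2-C9. The product ring has five atoms: C7, N1, N2, C9 and C8. That ring keeps a double bond between N1 and N2 and another between C8 and C9.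

Now the forecast. The forecaster reasoned that the ester on C7 would pull electron density out of the diazo unit and lower its acceptor orbital. It reasoned that the methoxy group on C8 would push density into the triple bond and concentrate it on C9. It expected the decisive interaction to run from the alkyne as donor into the diazo unit as acceptor. It expected the largest acceptor coefficient on N2 and the largest donor coefficient on C9. So it expected N2-C9 to be the shorter contact. It expected C7-C8 to be the longer contact. The forecaster reasoned that the methoxy-bearing carbon would be the poorer partner and that the ester and vinyl groups would encumber C7. It reasoned that an alkyne would be a somewhat stiff partner. It expected the match between the two partners to keep the climb in check. It reasoned that the ring closure would be exothermic and that both new bonds would still be beyond bonding distance at the saddle point. So it expected an early transition state.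

I turn to the calculation, and I take the geometry first. The path runs in one stage. The saddle point carries a single imaginary frequency of 454i cm-1. In that mode, C7-C8 makes up 52% of the stretching of the two forming bonds in the imaginary mode, and N2-C9 makes up 48% of the stretching of the two forming bonds in the imaginary mode.

Now the first new bond. The optimised saddle point has a C7-C8 distance of 2.24 Å at the transition state. The forecast of 2.45 Å for C7-C8 came out 0.21 Å too long.

Now the second. The same structure has an N2-C9 distance of 2.23 Å. The forecast of 2.15 Å for N2-C9 came out 0.08 Å too short, which counts as a hit.

For scale, I go to the far end of the path. There I find a C7-C8 distance of 1.51 Å at the product end of the path and an N2-C9 distance of 1.42 Å.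

Distances alone are a poor gauge, so I want bond orders next. The bond orders are of Wiberg's kind, in the IAO basis, at B3LYP-D3(BJ)/def2-SVP. The bond order of C7-C8 at the transition state, 0.27, and that of N2-C9, 0.28, are about the same. Beside them stand C7-N1 with a bond order of 1.20 at the transition state, C8-C9 with a bond order of 2.37 and N1-N2 with a bond order of 2.30. I also note a synchronicity of 0.95 at the transition state. C7-C8 has covered 28% of the way to its product bond order at the transition state, and N2-C9 has covered 25% of the way to its product bond order. The two forming bonds have made 26% of their change in bond order on average. The blind forecast that the transition state would be early holds: this is an early transition state.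

Now the climb. Unless something else is named, an energy here is an electronic energy at ωB97M-V/def2-TZVP on geometries from B3LYP-D3(BJ)/def2-SVP in the gas phase and a barrier is counted from the separated molecules. I start with the frontier orbitals. The gap from the HOMO of partner B to the LUMO of partner A at B3LYP-D3(BJ)/def2-SVP, 4.1 eV, is smaller than the gap from the HOMO of partner A to the LUMO of partner B at B3LYP-D3(BJ)/def2-SVP, 7.6 eV. Next I weigh what it costs to bend each partner into its saddle-point shape. The electronic distortion energy of partner B at B3LYP-D3(BJ)/def2-SVP in the gas phase, 12.4 kcal/mol, is smaller than that of partner A, 20.8 kcal/mol. Against that cost stands an electronic interaction energy of -16.6 kcal/mol between the two distorted partners at the transition state at B3LYP-D3(BJ)/def2-SVP in the gas phase. Beyond the saddle point lies the product, with a reaction energy that comes to -50.2 kcal/mol in electronic energy between the separate, relaxed molecules of the two sides at ωB97M-V/def2-TZVP//B3LYP-D3(BJ)/def2-SVP in the gas phase. One question remains, and I commit to it now: how high is the saddle point? Level after level on the same structures (the saddle point and the minima on both sides, from B3LYP-D3(BJ)/def2-SVP), the barrier in electronic energy above the separated molecules in the gas phase reads 16.7 kcal/mol at B3LYP-D3(BJ)/def2-SVP, 15.4 kcal/mol at B3LYP-D3(BJ)/6-31G(d), 19.3 kcal/mol at PBE0-D3(BJ)/def2-TZVP, 20.5 kcal/mol at ωB97X-D/def2-SVP and 20.4 kcal/mol at ωB97M-V/def2-TZVP. The blind forecast of 16.0 kcal/mol for the barrier in electronic energy above the separated molecules at ωB97M-V/def2-TZVP//B3LYP-D3(BJ)/def2-SVP in the gas phase came out 4.4 kcal/mol too low.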